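Bonds to make and break in `Fc1ccccc1[C:7]#[N+:8][S-:3].C/[CH:5]=[CH:6]\C=O>>C[C@@H:5]1[C:7](c2ccccc2F)=[N:8][S:3][C@@H:6]1C=O`: C7-C5 and S3-C6 form, and nothing breaks outright. As drawn, from left to right, this step is a 1,3-dipolar cycloaddition of a nitrile sulfide to an alkene. The nitrile sulfide is `Fc1ccccc1[C:7]#[N+:8][S-:3]`: C7 carries a phenyl ring and is triple-bonded to N8, which bears the formal plus charge, and S3 at the end of the chain bears the formal minus charge. That phenyl ring has fluorine on the carbon next to the one attached to C7. The alkene is `C/[CH:5]=[CH:6]\C=O`: C5 carries a methyl group and one hydrogen, C6 carries an aldehyde group and one hydrogen, and as drawn the methyl and aldehyde groups stand cis across C5-C6. Each end of the chain C7-N8-S3 bonds to one alkene carbon: C7 to C5, the methyl end, and S3 to C6, the aldehyde end. C5-C6 drops to a single bond. C7-N8 drops from a triple to a double bond, and the formal charges on N8 and S3 are gone in the drawn product, `C[C@@H:5]1[C:7](c2ccccc2F)=[N:8][S:3][C@@H:6]1C=O`. That product is a five-membered ring of C5, C7, N8, S3 and C6, with C7-N8 as its one double bond. C5 and C6 are both stereocentres in the drawing. Every structure stays as optimised in the gas phase; a solvent model changes the energy alone; barriers are told in electronic energy, at B3LYP-D3(BJ)/def2-SVP; each barrier stands above the separated molecules. In the gas phase this step's barrier is 2.5 kcal/mol; in a conductor-like polarizable continuum model of toluene it is 3.5 kcal/mol; that makes a shift of +1.0 kcal/mol. Looking at all 570 counted steps of this class, the barrier shifts by a median of +1.4 kcal/mol, in eight of ten steps by +0.9 kcal/mol to +2.3 kcal/mol; this step is one of the counted; it lies within that span. As for a further step of this class, its barrier in the gas phase plus 1.4 kcal/mol stands for the one in the conductor-like model of toluene, the margin being 0.9 kcal/mol, the farthest that the span runs from its median; the margin takes up the spread of the shift: how near a continuum model comes to a real solvent is another matter; the margin of this class is larger than half of its median shift (0.9 kcal/mol against 1.4 kcal/mol): in eight of ten counted steps the barrier shifts the same way, by +0.9 kcal/mol at one end and +2.3 kcal/mol at the other. Taking this step as the case, 2.5 kcal/mol plus 1.4 kcal/mol is 3.9 kcal/mol; computed in the conductor-like model of toluene, the barrier is 3.5 kcal/mol; the two lie 0.4 kcal/mol apart, inside the margin; without the 1.4 kcal/mol of the rule the gap is 1.0 kcal/mol.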